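`O=[C:2]1[CH2:7][CH:8]=[C:1](c2ccc(Cl)cc2)[CH2:5][O:4]1`

Which bonds have to be made and broken here? Keep C7-C2 and C5-O4 in view as you read the reaction as drawn: `O=[C:2]1[CH2:7][CH:8]=[C:1](c2ccc(Cl)cc2)[CH2:5][O:4]1>>O=[C:2]=[O:4].Clc1ccc([C:1]([CH:8]=[CH2:7])=[CH2:5])cc1`. As drawn, from left to right, this step is a retro-hetero-Diels-Alder loss of carbon dioxide from a 3,6-dihydro-2-pyranone to a diene.

What is the reactant? Take `O=[C:2]1[CH2:7][CH:8]=[C:1](c2ccc(Cl)cc2)[CH2:5][O:4]1` and walk round its ring: C2, C7, C8, C1, C5, O4, and back to C2. You count six ring atoms, five carbons and one oxygen. C2 is the carbonyl carbon: it carries a doubly bonded oxygen outside the ring and a single bond to the ring oxygen O4, and there you have an ester group inside the ring. O4 is also bonded to the methylene carbon C5. C7 is a second methylene carbon, bonded to C2 and to C8. C8 bears one hydrogen and is joined to C1 by the one carbon-carbon double bond of the ring.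

What sits at C1? Besides its ring bonds to C8 and C5, it carries an aryl group, a benzene ring with chlorine para to C1. Apart from C2, the other reacting carbons bear hydrogen alone: two each on C5 and C7, one on C8.

Now, what changes? Two bonds break: C7-C2 and C5-O4. You will find no bond forming between two atoms that were unbonded in the reactant. Four bonds change their order: C7-C8 rises to a double bond, C1-C5 rises to a double bond, O4-C2 rises to a double bond, and C8-C1 drops to a single bond.

What is new on the product side? In `O=[C:2]=[O:4]`, C2 bears two doubly bonded oxygens, O4 among them. In the diene `[CH2:7]=[CH:8][C:1](=[CH2:5])c1ccc(Cl)cc1`, the ring is gone, C5 and C7 are terminal methylene carbons, and the aryl group still stands on C1.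

In this class one molecule passes through the saddle point; level, geometries and harmonic frequencies: B3LYP-D3(BJ)/def2-SVP; an ideal gas, 298.15 K, 1 atm; barriers count from the reactant at its lowest located minimum. A Gibbs free energy of activation adds to the electronic barrier the changes in zero-point energy, thermal enthalpy and, times minus the temperature, entropy. The barrier goes from 41.4 kcal/mol in electronic energy to 39.0 kcal/mol in free energy: by -2.4 kcal/mol. 491 reactions of the class are counted: their median correction is -2.2 kcal/mol, and four of five run from -2.9 kcal/mol to -1.4 kcal/mol; here it lies inside that range. Taking 2.2 kcal/mol off the electronic barrier of each of these reactions gave the one in free energy to within 0.8 kcal/mol in at least four cases in five: the margin to keep. What the median correction gives here, 39.2 kcal/mol, misses the computed 39.0 kcal/mol by 0.2 kcal/mol: inside the margin.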